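`OC[c:6]1nc[cH:7][n:4][n:9]1.Clc1ccc(C[C:5]#[CH:8])cc1`

In the triazine, C6 carries a hydroxymethyl group and has two ring nitrogens as neighbours, N9 on one side and an unlabelled nitrogen on the other. C7 in the same ring carries a hydrogen, with N4 on one side and an unlabelled ring carbon on the other. In the alkyne, C8 is the end carbon and bears a hydrogen, while C5 carries a methylene group joined to a benzene ring with chlorine para to that link. The reaction as drawn is `OC[c:6]1nc[cH:7][n:4][n:9]1.Clc1ccc(C[C:5]#[CH:8])cc1>>OC[c:6]1nc[cH:7][c:5](Cc2ccc(Cl)cc2)[cH:8]1.[N:4]#[N:9]`.

The step drawn here, read from left to right, is a Diels-Alder reaction of a triazine or pyridazine with an alkyne in which dinitrogen leaves in the same kinetic step. From the saddle point the path followed at this level leads down to the aromatic ring and dinitrogen; at the bicyclic adduct's geometry, far below the saddle point, it crosses a nearly flat shelf, falling only a little, without stopping at a minimum: on this path cycloaddition and loss of dinitrogen are one step.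

Two bonds form. C6-C8 joins the ring carbon with the hydroxymethyl group to the alkyne end that bears hydrogen, and C7-C5 joins the ring carbon with hydrogen to the alkyne carbon with the methylene group. Two bonds break, C6-N9 and N4-C7. N4 and N9 stay joined to each other, their bond rising to a triple bond, and leave as dinitrogen, the second product. C8-C5, a triple bond in the alkyne, is a ring bond in the product. That product is a pyridine, whose six-membered ring holds C6, C8, C5 and C7 along with the unlabelled nitrogen and the unlabelled carbon of the triazine. Its hydroxymethyl group stands next to the ring nitrogen, and its chlorobenzyl group, on C5, stands across the ring from that nitrogen.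

Every barrier here is an electronic energy at B3LYP-D3(BJ)/def2-SVP; barriers are heights above the separated molecules; no structure was relaxed in a solvent model: each such model acts on the gas-phase geometries as they are. The barrier of this step is 17.1 kcal/mol in a conductor-like polarizable continuum model of acetonitrile, 18.6 kcal/mol in the SMD (solvation model based on density) continuum model of acetonitrile, and the shift is +1.5 kcal/mol. Looking at all 208 counted steps of this class, eight of ten shifts lie from +0.4 kcal/mol to +1.4 kcal/mol, around a median of +0.9 kcal/mol; this step is one of the counted; it lies above that span. As for a further step of this class, the class's rule gives that step's barrier in the SMD model of acetonitrile as the one in the conductor-like model of acetonitrile plus 0.9 kcal/mol, plus or minus 0.5 kcal/mol (so far does the span reach from its median); such a margin leaves each model's own error aside; more than half of the median shift is margin here (0.5 kcal/mol of 0.9 kcal/mol): the direction carries to a further step, the size much less so. Carried out on this step, the rule gives 17.1 kcal/mol plus 0.9 kcal/mol, that is 18.0 kcal/mol; the barrier computed in the SMD model of acetonitrile is 18.6 kcal/mol, and that leaves 0.6 kcal/mol, outside the margin; had nothing been added, 1.5 kcal/mol would lie between the two.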